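The question: describe the path of the step `CC(C)OC[C:3](C)=[O+:6][BH3-:5]>>CC(C)OC[C@@H:3](C)[O:6][BH2:5]` from its reactant end to its product end, and give its barrier.

H5-C3 has to be made and B5-H5 has to be broken. In the reactant H5 is one of the three hydrogens on boron B5, and in the product it stands on carbon C3, with the two other hydrogens still on B5. C3 carries a methyl group and a methylene group in both structures; the methylene group leads through an ether oxygen to an isopropyl group, and that side chain is the same on both sides of the arrow. In the reactant C3 has a double bond to O6, which bears a formal positive charge, and B5 bears a formal negative charge. In the product neither atom has a formal charge, and C3-O6 drops to a single bond. B5-O6 is drawn as a single bond on both sides. B5, O6 and C3 form a chain in the reactant, and H5 passes from one end of that chain to the other. In the product C3 carries four different groups, namely the former H5, O6, the methyl group and the methylene group, and the drawing gives it a defined configuration.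

As drawn, from left to right, this step is a hydride shift from boron to carbon in the Lewis adduct of a borane and a carbonyl compound.

Three things are left to settle: the place of the transition state, the height of the barrier, and how far the changing bonds have come there. Two conventions come first. For the energies, unless the sentence names something else, read every energy as electronic energy at B3LYP-D3(BJ)/def2-SVP in the gas phase and every barrier as measured from the minimum at the reactant end of the path. For the bonds, the bond orders are of Wiberg's kind, in the IAO basis.

The answer starts with the place of the saddle point on the path. Where does the transition state lie? The transition state lies at 0% of the stretch of the path in which the bonds change. How high does the energy stand there? The calculation finds a 15.4 kcal/mol barrier in electronic energy above the minimum at the reactant end of the path at B3LYP-D3(BJ)/def2-SVP in the gas phase, with a 13.4 kcal/mol barrier in electronic energy above the minimum at the reactant end of the path at ωB97M-V/def2-TZVP//B3LYP-D3(BJ)/def2-SVP in the gas phase beside it. The path has a single stage. Does the transition state come early or late? Early or late is judged here by the bond orders: on average the two forming and breaking bonds have come 5% of their way at the transition state (early under 40%, late over 60%), which makes it early; the place on the way, in per cent of the stretch, is a second measure.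

For the atoms themselves, take H5 with its two partners, C3 and B5: 1% into the stretch of the path in which the bonds change, the electronic energy at B3LYP-D3(BJ)/def2-SVP in the gas phase stands at 15.4 kcal/mol above the minimum at the reactant end of the path; H5-C3 is 2.10 Å long (bond order 0.05), B5-H5 is 1.24 Å long (0.88). Then H5-C3 and B5-H5 once more: 73% into that stretch the energy stands at -7.9 kcal/mol; H5-C3 is 1.14 Å long (bond order 0.79), B5-H5 is 1.76 Å long (0.11).

From the point at 73% of that stretch the energy has 25.1 kcal/mol yet to fall to the minimum at the product end of the path. For the whole step the calculation gives a reaction energy of -33.0 kcal/mol in electronic energy between the minima at the two ends of the path at B3LYP-D3(BJ)/def2-SVP in the gas phase.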